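`F[C:4]F.C[C:5](F)=[CH2:7]>>C[C@@:5]1(F)[C:4](F)(F)[CH2:7]1`

`F[C:4]F.COC[C:5](C)=[CH2:7]>>COC[C@@:5]1(C)[C:4](F)(F)[CH2:7]1`

Each of the two reactions drawn here, read from left to right, is an addition of a singlet carbene to an alkene (cyclopropanation).

Both reactions share one carbene, difluorocarbene, whose carbon C4 carries two fluorine atoms. Both alkenes also share one skeleton: C5 is double-bonded to the methylene end C7 and carries a methyl group. In each reaction two bonds form, C4-C7 and C4-C5, while the C7-C5 double bond drops to a single bond, and no atom leaves. The one group that is changed stands directly on C5, an atom that gains a bond. In the fluoro member this group is a fluorine atom; in the methoxymethyl member it is a methoxymethyl group, joined through its methylene carbon. Each product is a cyclopropane. Its ring consists of C4, now bearing two fluorine atoms, the methylene C7, and C5, which holds the methyl group and the changed group.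

All barriers here are electronic energies in the gas phase; no structure is optimised anew for either level: the geometries are those of B3LYP-D3(BJ)/def2-SVP; the zero of both barriers is the separated molecules; which barrier is the lower is said only for gaps over 1.0 kcal/mol.

For the fluoro member the barrier at M06-2X/def2-TZVP is 6.2 kcal/mol, for the methoxymethyl member it is 5.1 kcal/mol, a gap of 1.1 kcal/mol with the methoxymethyl member as the lower.

At ωB97M-V/def2-TZVP the calculation gives 8.6 kcal/mol for the fluoro member and 7.6 kcal/mol for the methoxymethyl member: the two lie 1.0 kcal/mol apart, too close to call.

The fluoro member's barrier moves by +2.4 kcal/mol from M06-2X/def2-TZVP to ωB97M-V/def2-TZVP, the methoxymethyl member's by +2.5 kcal/mol; taken as the methoxymethyl member's barrier less the fluoro member's, the gap is -1.1 kcal/mol at M06-2X/def2-TZVP and -1.0 kcal/mol at ωB97M-V/def2-TZVP, a move of 0.1 kcal/mol.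

Taking the counted pairs of the class together, 104 pairs of 75 reactions, 2.3 kcal/mol is the median size of a barrier's move and 0.1 kcal/mol that of a gap's; eight of ten gaps move by 0.2 kcal/mol or less; the order that is called at M06-2X/def2-TZVP, in 74 pairs, stands at ωB97M-V/def2-TZVP in 69, is turned round in none and is too close to call in 5; the count holds this pair too.

With a further pair of the class in view, take the gap at M06-2X/def2-TZVP as the estimate of the gap at ωB97M-V/def2-TZVP, usually to within 0.2 kcal/mol; against a gap's 0.1 kcal/mol, a barrier's own median move is 2.3 kcal/mol: twice as much or more; these numbers leave aside how near either level comes to the truth.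

Here the gap moves by 0.1 kcal/mol and so lies within the 0.2 kcal/mol that eight of ten keep; and the order that is called at M06-2X/def2-TZVP cannot be called at ωB97M-V/def2-TZVP.

How often such an estimate holds was counted on some computed cases of the class; for further cases it may hold less often.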